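`C(#CC[O:6][C@H:2]1[CH2:7][CH2:4][C@@H:5]([O:9]C(=O)C)[C@@H:1]([O:3]1)[CH3:8])c1c2c(oc1-c1ccccc1)cccc2`

Same on both sides of this step: every bond, every stereocentre, the acetate on O9, the methyl C8 on C1, and the long propargyl arm that leaves O6 and ends in a phenyl-bearing benzofuran. Here is the molecule:

`C(#CC[O:6][C@H:2]1[CH2:7][CH2:4][C@@H:5]([O:9]C(=O)C)[C@@H:1]([O:3]1)[CH3:8])c1c2c(oc1-c1ccccc1)cccc2`

Read the moving part off the drawing: C5-C1-O3-C2-C7-C4, a six-membered ring with O3 as its only ring oxygen. No bond forms or breaks: this is a tetrahydropyran ring passing out of its chair. C2 is the acetal carbon, bonded to both O3 and O6. Coordinates and energies are those of OrbMol v2, which is a neural network potential. Now the starting geometry, group by group. In the chair, O9 on C5 is equatorial, C8 on C1 is equatorial and O6 on C2 is axial. The path starts from this chair, which need not be the lower one.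

The forecaster took the starting chair as the favoured one, with a ring oxygen lone pair donating into the antibonding orbital of the exocyclic bond from C2 to O6. The baseline came from the parent carbocycle, on the reasoning that the ring oxygen shortened two bonds and removed some hydrogen contacts but changed torsional strain only slightly. Leaving the chair was then charged a modest penalty, as it distorted the O3-C2-O6 arrangement and partly weakened that donation. The methyl and acetoxy groups were judged to add little as they moved to pseudo-equatorial or isoclinal positions, and losing the syn-axial contacts of the alkoxy group gave back only a small amount. The long propargyl arm was cast as a remote, flexible spectator, with at most some slight dispersion contact in the gas phase. The forecaster thus put both the barrier and the twist-boat near the values of the parent ring.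

Now the calculation. The potential was fitted to ωB97M-V with def2-TZVPD. The two minima are a chair and a twist-boat. The total pucker of the ring moves from 0.56 Å through 0.58 Å at the saddle to 0.77 Å. Barriers start from the starting form, in gas-phase electronic energy, if nothing else is said. The calculation gives a climb of 8.0 kcal/mol in electronic energy to the saddle point, and alongside it sits a free energy barrier of 8.4 kcal/mol at 298 K (Grimme's treatment of low modes). The path was followed from a single starting conformer. The guess for the barrier in electronic energy, 10.8 kcal/mol, lay 2.8 kcal/mol too high. Counted from the start, the final form is 2.9 kcal/mol higher in electronic energy. In free energy at 298 K, the end minus the start is 2.8 kcal/mol. The same profile carries a return barrier of 5.1 kcal/mol in electronic energy. For end minus start in electronic energy the guess came to 6.0 kcal/mol, 3.1 kcal/mol too high. The step ends before the opposite chair, which was not computed.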